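What is the barrier of the step `[CH2:3]=[CH:6][CH:1]=[CH2:5].C[CH:4]=[S:2]>>C[C@@H:4]1[CH2:3][CH:6]=[CH:1][CH2:5][S:2]1`, and how does its number change with the kind of energy, the level of theory and the medium?

C4 carries a methyl group and a hydrogen and is double-bonded to S2. C3 and C5 are the unsubstituted methylene ends of `[CH2:3]=[CH:6][CH:1]=[CH2:5]`, joined through C6 and C1. Two bonds must form, C3-C4 and C5-S2. C4-S2 drops to a single bond, C6-C1 rises to a double bond, and C3-C6 and C1-C5 drop to single bonds. The product `C[C@@H:4]1[CH2:3][CH:6]=[CH:1][CH2:5][S:2]1` is a six-membered ring with the methyl group on C4, next to S2. The step drawn here, read from left to right, is a hetero-Diels-Alder reaction of a diene with a thiocarbonyl compound.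

The forecaster reasoned that the carbon-sulfur pi bond was weak and long. It reasoned that sulfur's orbitals should match those of the diene. The barrier should therefore sit below that of an ordinary carbon-carbon partner. The forecaster argued that a weak pi bond given up and a second single bond readily taken by sulfur should make the step exothermic.

Now to the height of the barrier. Energies are given in electronic energy at ωB97M-V/def2-TZVP//B3LYP-D3(BJ)/def2-SVP in the gas phase, unless something else is named, and a barrier is counted from the separated molecules. The calculation finds a barrier in electronic energy above the separated molecules at ωB97M-V/def2-TZVP//B3LYP-D3(BJ)/def2-SVP in the gas phase that comes to 11.3 kcal/mol. The blind forecast of 12.0 kcal/mol for the barrier in electronic energy above the separated molecules at ωB97M-V/def2-TZVP//B3LYP-D3(BJ)/def2-SVP in the gas phase was 0.7 kcal/mol too high, which counts as a hit.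

The next kind of energy brings a barrier in electronic energy with zero-point energy above the separated molecules at ωB97M-V/def2-TZVP//B3LYP-D3(BJ)/def2-SVP in the gas phase that comes to 13.4 kcal/mol. The enthalpy of activation is the difference in enthalpy between the saddle point and the separated molecules: electronic energy plus zero-point, thermal and pressure-volume terms. This step has a barrier in enthalpy above the separated molecules at ωB97M-V/def2-TZVP//B3LYP-D3(BJ)/def2-SVP in the gas phase that comes to 12.4 kcal/mol. Free energy then brings a barrier in free energy (harmonic, 1 atm) above the separated molecules at ωB97M-V/def2-TZVP//B3LYP-D3(BJ)/def2-SVP in the gas phase that comes to 25.5 kcal/mol. Treating the low modes after Grimme leads to a barrier in free energy (low modes after Grimme, 1 atm) above the separated molecules at ωB97M-V/def2-TZVP//B3LYP-D3(BJ)/def2-SVP in the gas phase that comes to 25.7 kcal/mol. Changing the standard state brings a barrier in free energy (harmonic, 1 M) above the separated molecules at ωB97M-V/def2-TZVP//B3LYP-D3(BJ)/def2-SVP in the gas phase that comes to 23.6 kcal/mol. With the low modes treated after Grimme once more, the step has a barrier in free energy (low modes after Grimme, 1 M) above the separated molecules at ωB97M-V/def2-TZVP//B3LYP-D3(BJ)/def2-SVP in the gas phase that comes to 23.8 kcal/mol.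

The geometries now stay fixed while the level of theory changes. With the saddle point and the minima on both sides kept as optimised at B3LYP-D3(BJ)/def2-SVP, the barrier in electronic energy above the separated molecules in the gas phase comes to 5.3 kcal/mol at B3LYP-D3(BJ)/def2-SVP, 13.5 kcal/mol at B3LYP/6-31G(d), 8.7 kcal/mol at M06-2X/6-311+G(d,p), 3.8 kcal/mol at PBE0-D3(BJ)/def2-SVP and 11.3 kcal/mol at ωB97M-V/def2-TZVP. Each of the other levels can be set against the level of the geometries. Set against B3LYP-D3(BJ)/def2-SVP, B3LYP/6-31G(d)//B3LYP-D3(BJ)/def2-SVP raises the barrier, counted from the separated molecules, by 8.2 kcal/mol, both in electronic energy in the gas phase, and set against B3LYP-D3(BJ)/def2-SVP, M06-2X/6-311+G(d,p)//B3LYP-D3(BJ)/def2-SVP raises the barrier, counted from the separated molecules, by 3.4 kcal/mol, both in electronic energy in the gas phase. In the other direction, set against B3LYP-D3(BJ)/def2-SVP, PBE0-D3(BJ)/def2-SVP//B3LYP-D3(BJ)/def2-SVP lowers the barrier, counted from the separated molecules, by 1.5 kcal/mol, both in electronic energy in the gas phase.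

The medium comes last. For acetonitrile, going from the gas phase to a conductor-like polarizable continuum model of acetonitrile at B3LYP-D3(BJ)/def2-SVP, in electronic energy, moves the barrier, counted from the separated molecules, by 0.4 kcal/mol, which counts as about the same, and going from the gas phase to the SMD (solvation model based on density) continuum model of acetonitrile at B3LYP-D3(BJ)/def2-SVP, in electronic energy, moves the barrier, counted from the separated molecules, by 0.1 kcal/mol, which counts as about the same. For toluene, going from the gas phase to a conductor-like polarizable continuum model of toluene at B3LYP-D3(BJ)/def2-SVP, in electronic energy, moves the barrier, counted from the separated molecules, by 0.2 kcal/mol, which counts as about the same, and going from the gas phase to the SMD (solvation model based on density) continuum model of toluene at B3LYP-D3(BJ)/def2-SVP, in electronic energy, moves the barrier, counted from the separated molecules, by 0.1 kcal/mol, which counts as about the same.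

The step leads to the ring. The path shows a reaction energy of -40.8 kcal/mol in electronic energy between the minima at the two ends of the path at ωB97M-V/def2-TZVP//B3LYP-D3(BJ)/def2-SVP in the gas phase. The same path has a reaction energy of -36.8 kcal/mol in electronic energy between the minima at the two ends of the path at B3LYP-D3(BJ)/def2-SVP in the gas phase. The two sides show a reaction energy of -43.3 kcal/mol in electronic energy between the separate, relaxed molecules of the two sides at ωB97M-V/def2-TZVP//B3LYP-D3(BJ)/def2-SVP in the gas phase. The blind forecast of -36.0 kcal/mol for the reaction energy in electronic energy between the separate, relaxed molecules of the two sides at ωB97M-V/def2-TZVP//B3LYP-D3(BJ)/def2-SVP in the gas phase was 7.3 kcal/mol too high.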